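`[CH3:7][OH:4].FC[CH:5]=[O:9]>>[CH2:7]=[O:4].FC[CH2:5][OH:9]`

`[CH3:7][OH:4].Fc1cc(F)cc(C[CH:5]=[O:9])c1>>[CH2:7]=[O:4].Fc1cc(F)cc(C[CH2:5][OH:9])c1`

As drawn, from left to right, either reaction is an uncatalysed transfer of two hydrogens from an alcohol to a carbonyl group.

The fluoro member and the 3,5-difluorophenyl member share methanol, whose carbon C7 carries H7 and whose oxygen O4 carries H4, and an aldehyde group, with C5 as its carbon and O9 as its oxygen. The reacting atoms and their changes are the same in both members. Two bonds form, H7-C5 and H4-O9, and two bonds break, H7-C7 and O4-H4. C7-O4 rises to a double bond, and C5-O9 drops to a single bond. C5 is also bound to a methylene carbon, which carries the one group that is changed. In the fluoro member this group is a fluorine atom. In the 3,5-difluorophenyl member it is a benzene ring with fluorine atoms at positions three and five, counted from the ring carbon bound to the methylene carbon. The changed group therefore stands on no reacting atom: it sits on the atom next to C5. The products of both members include formaldehyde, formed from methanol. The other product is a primary alcohol that retains the changed group, with the former H7 on C5 and the former H4 on O9.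

Electronic energy and the gas phase apply to every barrier here; a gap is called only where it is larger than 1.0 kcal/mol; the energies at both levels rest on the geometries optimised at B3LYP-D3(BJ)/def2-SVP; a barrier means, for both members, the height above the separated molecules.

The fluoro member's barrier stands at 22.9 kcal/mol and the 3,5-difluorophenyl member's at 25.1 kcal/mol at B3LYP/def2-SVP; the gap is 2.2 kcal/mol, and the lower barrier is the fluoro member's.

At B3LYP-D3(BJ)/def2-SVP, the fluoro member has a barrier of 19.6 kcal/mol and the 3,5-difluorophenyl member one of 19.6 kcal/mol; to the tenth there is no gap: too close to call.

From B3LYP/def2-SVP to B3LYP-D3(BJ)/def2-SVP the fluoro member's barrier moves by -3.3 kcal/mol and the 3,5-difluorophenyl member's by -5.5 kcal/mol; the gap between the two, counted as the 3,5-difluorophenyl member's barrier less the fluoro member's, changes from +2.2 kcal/mol to 0.0 kcal/mol, by 2.2 kcal/mol.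

Among 250 counted pairs that 226 reactions of the class form, a barrier's move has a median size of 5.2 kcal/mol, a gap's move one of 0.6 kcal/mol, and eight of ten gaps move by no more than 1.2 kcal/mol; where the gap is called at B3LYP/def2-SVP, in 144 pairs, the order holds at B3LYP-D3(BJ)/def2-SVP in 111, turns in none and is too close to call in 33; this pair is among those counted.

Where a further pair of the class comes in, the gap at B3LYP-D3(BJ)/def2-SVP is usually found within 1.2 kcal/mol of the gap at B3LYP/def2-SVP; a barrier by itself moves by 5.2 kcal/mol in the median, at least twice as far as a gap (0.6 kcal/mol); these numbers are on the change of level alone, not on how true either level is.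

With 2.2 kcal/mol, the move of this pair's gap lies beyond the allowance of 1.2 kcal/mol; the order of the two is called at B3LYP/def2-SVP and too close to call at B3LYP-D3(BJ)/def2-SVP.

How often such an estimate holds was counted on some computed cases of the class; for further cases it may hold less often.

With the geometries unchanged, a better level, ωB97M-V/def2-TZVP, gives barriers of 29.0 kcal/mol for the fluoro member and 29.2 kcal/mol for the 3,5-difluorophenyl member.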